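`c1ccc([NH2+:4][BH3-:9])cc1.C[CH:8]=[O:7]>>c1ccc([NH:4][BH2:9])cc1.C[CH2:8][OH:7]`

`c1ccc([NH2+:4][BH3-:9])cc1.[CH2:8]=[O:7]>>c1ccc([NH:4][BH2:9])cc1.[CH3:8][OH:7]`

One class holds both reactions shown: taken from left to right as drawn, either one is a transfer of two hydrogens from an amine borane to a carbonyl group.

Both members share the same molecule on each side of the boron and nitrogen partner. On the left-hand side stands the amine borane, in which N4 bears the phenyl ring and is bonded to B9; N4 carries a formal positive charge and B9 a formal negative one, with H4 on N4 and H9 on B9. On the right-hand side stands the neutral aminoborane, with N4 and B9 both uncharged. Beside the amine borane, the left-hand side of the methyl member holds acetaldehyde and that of the hydrogen member holds formaldehyde, each with a double bond C8-O7. The right-hand side holds ethanol in the methyl member and methanol in the hydrogen member. In both members the right-hand side has the new bonds H4-O7 and H9-C8; H4-N4 and B9-H9 are lost, and C8-O7 drops to a single bond. The one group changed between the members stands on C8: a methyl group in the methyl member, one of the two hydrogens of C8 in the hydrogen member. C8 is itself an atom whose bonds change, so the group is on such an atom on each side: on the left-hand side on the carbon double-bonded to O7, on the right-hand side on the carbon that bears the former H9 and O7.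

Neither the kind of energy nor the level changes: each number is an electronic reaction energy at B3LYP-D3(BJ)/def2-SVP; lower means more negative or less positive, and a lower member is named only where the two differ by more than 1.0 kcal/mol; for both members the reaction energy is taken between the separate, relaxed molecules of the two sides, right-hand side less left-hand side; in the solvent model no structure is relaxed again: reactants and products stand as optimised in the gas phase. The reaction energies in the gas phase are -25.2 kcal/mol (the methyl member) and -30.7 kcal/mol (the hydrogen member), so that the hydrogen member lies 5.5 kcal/mol lower. Taken in a conductor-like polarizable continuum model of toluene, the reaction energy is -20.2 kcal/mol in the methyl member's case and -26.1 kcal/mol in the hydrogen member's; the two differ by 5.9 kcal/mol, with the hydrogen member the lower. Subtracting the methyl member's reaction energy from the hydrogen member's gives the energy of a formal exchange: the hydrogen member's reaction forwards, the methyl member's backwards. From the gas phase to the conductor-like model of toluene, +5.0 kcal/mol is the shift of the methyl member's reaction energy and +4.6 kcal/mol that of the hydrogen member's: the difference goes from -5.5 kcal/mol to -5.9 kcal/mol, a change of 0.4 kcal/mol. The count for this class covers 271 pairs built from 249 reactions: 0.4 kcal/mol is the median size of a difference's change, 5.8 kcal/mol that of a reaction energy's shift; in eight pairs out of ten the change is 0.7 kcal/mol or less; of 198 pairs with a lower member in the gas phase, that member is still the lower in the conductor-like model of toluene in 190, the other one in none, and the call is too close in 8; that count includes this pair. If the pair is a new one of this class, the difference in the conductor-like model of toluene can be put equal to the one in the gas phase, a rule that is off by 0.7 kcal/mol or less eight times out of ten; the ranking is kept in 190 of 198 ranked pairs; the 0.4 kcal/mol of a difference compares with 5.8 kcal/mol for a reaction energy on its own: at least double; the 0.7 kcal/mol reflects how the differences scatter, not how accurate the continuum model is. Held against that rule, this pair's difference changes by 0.4 kcal/mol, within the rule's 0.7 kcal/mol; the ranking is the same both times: the hydrogen member lies lower in the gas phase and in the conductor-like model of toluene.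

How often such an estimate holds was counted on some computed cases of the class; for further cases it may hold less often.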